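The drawn reaction `COC(=O)[C:3]#[N+:4][N-:8]C.[CH:7]#[CH:5]>>COC(=O)[c:3]1[n:4][n:8](C)[cH:5][cH:7]1` puts a methyl ester group on C3 and a methyl group on N8, while C5 and C7 carry one hydrogen each and nothing else. As drawn, from left to right, this step is a 1,3-dipolar cycloaddition of a nitrile imine to an alkyne. In `C[N-:8][N+:4]#[C:3]C(=O)OC` the chain runs from the ester group through C3, triple-bonded to N4, on to N8. N4 carries the formal positive charge and N8 the formal negative charge. `[CH:7]#[CH:5]` is acetylene, with the triple bond C7-C5. Two bonds form: C3-C7 joins the ester-bearing carbon to one acetylene carbon, and N8-C5 joins the methylated nitrogen to the other. These new bonds close a ring of five atoms in `COC(=O)[c:3]1[cH:7][cH:5][n:8](C)[n:4]1`, with N4 and N8 as neighbours, and the formal charges are gone. C3-N4 and C7-C5 are triple bonds no longer: each is now a ring bond. The ester group and the methyl group stand on ring atoms, and N4 is the one ring atom with neither a substituent nor a hydrogen. Gas phase, electronic energies, barriers from the complex of the two partners; the geometries come from B3LYP-D3(BJ)/def2-SVP. The barrier of this step: 8.7 kcal/mol at B3LYP/def2-SVP; 7.1 kcal/mol at B3LYP-D3(BJ)/def2-SVP; the move, -1.6 kcal/mol. For that change the class's median is -1.9 kcal/mol over 121 steps computed alike; eight of ten lie between -2.8 kcal/mol and 0.0 kcal/mol; this step lies inside that span. For a next step computed alike, put the B3LYP-D3(BJ)/def2-SVP barrier at the B3LYP/def2-SVP barrier plus the class's median, allowance 1.9 kcal/mol: of the steps counted, eight of ten or more bear that out. Before anything is added, this step's two barriers stand 1.6 kcal/mol apart; the sum with the median, 6.8 kcal/mol, is 0.3 kcal/mol off, within the allowance. This step belongs to the 121 steps counted.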